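`CS[C:6]([O:7][C:1](C)(C)[CH:2]=[CH2:3])=[S:5]`

The ring of atoms in which the bonds change has six members, S5, C6, O7, C1, C2 and C3, in the reaction `CS[C:6]([O:7][C:1](C)(C)[CH:2]=[CH2:3])=[S:5]>>CS[C:6](=[O:7])[S:5][CH2:3][CH:2]=[C:1](C)C`. The reactant is a xanthate ester: the thiocarbonyl carbon C6 carries the double-bonded sulfur S5, a methylsulfanyl group and the oxygen O7, and O7 leads on to C1. C1 is a tertiary carbon that bears two methyl groups and the vinyl group made up of C2 and C3, with one hydrogen on C2 and an unsubstituted methylene end at C3. S5 and C3 close the ring of six atoms across the gap between them. The new bond S5-C3 forms at that methylene end, and O7-C1 breaks at the tertiary carbon. In the same step, S5-C6 drops to a single bond and C6-O7 rises to a double bond, while C2-C3 drops to a single bond and C1-C2 rises to a double bond. The product is a dithiocarbonate in which C6 is a carbonyl carbon between two sulfur atoms, C3 is a methylene on S5, and C1 is the alkene end that bears the two methyl groups.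

A card (a summary in numbers, counted over reactions of one class) of this reaction's class rests on 40 reactions that we have computed ourselves; each is, as drawn, a [3,3] rearrangement of an O-allylic thiono compound to the S-allylic thiolo compound, drawn as one step; without exception they start from an O-allylic S-methyl xanthate, N,N-dimethylthionocarbamate, O-methyl thionocarbonate or thionoester, and bear on the allyl part no group, one group on the middle carbon, or two methyl groups on the carbon that bears oxygen or the far end carbon; of each the card counts the path that passes through a boat-shaped saddle point. At ωB97M-V/def2-TZVP//B3LYP-D3(BJ)/def2-SVP in the gas phase, all energies are electronic; a barrier counts from the minimum at the reactant end of the path. Eight of ten barriers of the card lie between 26.7 kcal/mol and 34.3 kcal/mol; the median is 31.5 kcal/mol. With each member left out in turn, the median of the others misses its barrier by 2.1 kcal/mol on the mean and comes within two kcal/mol for 65% of them. Left out in its turn, this reaction is given 31.5 kcal/mol. This reaction's own calculation finds a barrier of 22.9 kcal/mol. Held against the range that eight in ten of the card's barriers fill, this barrier lies under its lower end. At 8.6 kcal/mol too high, the estimate's miss is larger than the card's mean error of 2.1 kcal/mol. At the saddle point, S5-C3 measures 2.43 Å to 2.67 Å in eight of ten of the card's reactions, 2.58 Å by the card's estimate and 2.72 Å in the calculation; O7-C1 measures 1.83 Å to 1.94 Å in eight of ten of the card's reactions, 1.90 Å by the card's estimate and 2.01 Å in the calculation.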